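The forecaster could see the drawing, `Oc1c(C(C)C)cc(cc1C(C)C)Cc1cn[c:1](N)[cH:9][c:2]1N.[CH3:5]>>C1(=CN=[C:1]([C@H:9]([CH3:5])[C:2]1N)N)Cc1cc(C(C)C)c(c(C(C)C)c1)O`, and the bonds that change. It could see no energy and no length from the calculation.

In this drawing C5 is the carbon of the methyl radical. C9 is the ring carbon bearing hydrogen, bonded to C1 and C2, and each of these two carries an amino group. The step is an addition of a small carbon radical to a carbon of a six-membered aromatic ring. C9-C5 forms, C1-C9 and C9-C2 each drop to a single bond, and the product shows C9 bearing both hydrogen and methyl.

How high should the barrier be? The forecaster reasoned that a tetrahedral C9 would cost the ring its aromatic character and leave a delocalised radical. It expected a real barrier on those grounds. The forecaster thought both amino groups would sit on spin-bearing positions and offer some stabilisation through their lone pairs. It argued that C9 should be electron rich and the methyl radical slightly nucleophilic, so that polar help should be absent or mildly unfavourable. The distant hindered phenol group should have essentially no influence. The forecaster concluded that these effects would largely cancel, and that stabilisation of the radical might bring the barrier slightly down.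

How long should the forming bond be at the saddle point? The forecaster expected an early transition state. It reasoned that C9-C5 should then remain long, with the carbon framework only beginning to pyramidalise.

Barriers count from the separated molecules, in gas-phase electronic energy. Behind the structures and energies stands OrbMol v2 (a neural network potential).

What is the barrier? The addition of C5 to C9 has a 6.9 kcal/mol barrier. The blind guess of 8.5 kcal/mol for the barrier proved 1.6 kcal/mol too high. The barrier rests on a single initial conformer.

How much energy separates the two sides? The step comes with a -18.1 kcal/mol reaction energy between the separated, relaxed molecules of the two sides.

What becomes of the two ring bonds at C9? The computation yields a C1-C9 distance of 1.39 Å at the start of the path, a C1-C9 distance of 1.42 Å at the saddle and a C1-C9 distance of 1.51 Å at the path's product end. The other ring bond has C9-C2 at 1.39 Å at the reactant end of the path, a C9-C2 distance of 1.41 Å in the transition state and a C9-C2 distance of 1.50 Å at the path's end.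

How long is the new bond? The optimised structures have C9-C5 measuring 1.55 Å at the product end of the path and a C9-C5 distance of 2.20 Å in the transition structure. The forecast of 2.30 Å for C9-C5 ended up 0.10 Å too long. The potential stands in for ωB97M-V with def2-TZVPD. To agree with DFT on like steps, the energy of the separated reactants was raised by four tenths of a kcal/mol.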